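`N#CC[N:1]=[N+:8]=[N-:4].C[C:2](C)=[CH2:3]`

What does exchanging one methyl group on C2 of the alkene for an acetyl group do to the barrier and the transition state of the cycloaddition of the azide `N#CC[N:1]=[N+:8]=[N-:4]`? In both members the azide carries a cyanomethyl group on N1, and N4 is its terminal nitrogen. The alkene has a methylene end, C3, and a substituted end, C2. The methyl member `[CH2:3]=[C:2](C)C` has two methyl groups on C2, while the acetyl member `[CH2:3]=[C:2](C)C(C)=O` has one methyl group and one acetyl group there. Two bonds form, N1-C3 and N4-C2, and they close a ring of five atoms. The varied group therefore sits directly on an atom that gains a bond.

The forecaster reasoned that the cyanomethyl group would pull density from the azide and lower both of its frontier orbitals. The forecaster judged that the alkene of the methyl member would be a mediocre match, with its frontier orbitals sitting high. The forecaster reasoned that an acetyl group on C2 would lower the empty orbital of the alkene and open a second, stronger interaction with the filled orbital of the azide. The forecaster concluded that the acetyl member would have the lower barrier, and it guessed a figure for the gap.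

The level is ωB97M-V/def2-TZVP//B3LYP-D3(BJ)/def2-SVP in the gas phase and the energies are given in electronic energy, unless something else is named; a barrier is counted from the separated molecules. The blind forecast that the acetyl member would have the lower barrier holds: the barrier in electronic energy above the separated molecules at ωB97M-V/def2-TZVP//B3LYP-D3(BJ)/def2-SVP in the gas phase for the acetyl member, 16.8 kcal/mol, is lower than that for the methyl member, 19.4 kcal/mol. On the size of the gap, the blind forecast of 2.0 kcal/mol for the gap by which the acetyl member would lie below the other, both barriers taken in electronic energy above the separated molecules at ωB97M-V/def2-TZVP//B3LYP-D3(BJ)/def2-SVP in the gas phase, came out 0.6 kcal/mol too small, which counts as a hit. Put as the effect of the one change on C2, the barrier in electronic energy above the separated molecules at ωB97M-V/def2-TZVP//B3LYP-D3(BJ)/def2-SVP in the gas phase of the acetyl member lies 2.6 kcal/mol below that of the methyl member. The products come next: the reaction energy in electronic energy between the separate, relaxed molecules of the two sides at ωB97M-V/def2-TZVP//B3LYP-D3(BJ)/def2-SVP in the gas phase for the acetyl member, -32.5 kcal/mol, is higher than that for the methyl member, -35.1 kcal/mol.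

Now the transition states. Charges are IAO charges and bond orders are Wiberg bond orders in the IAO basis, at B3LYP-D3(BJ)/def2-SVP. The transition state is early in both members. The varied group stands on C2. The next bond to ask about is N4-C2. The two members are about the same in the share of its change in bond order that N4-C2 has made and the charge on N4, all at the transition state. The other forming bond, N1-C3, sits at the methylene end of the alkene. Here the share of its change in bond order that N1-C3 has made at the transition state of the acetyl member, 40%, is larger than that at the transition state of the methyl member, 32%.

The charges on the reacting atoms remain. On C2, the atom that carries the varied group, the charge on C2 at the transition state of the acetyl member, -0.06 e, is more negative than that at the transition state of the methyl member, 0.04 e. On N1, the charge on N1 at the transition state of the methyl member, -0.22 e, is more negative than that at the transition state of the acetyl member, -0.18 e. Then the methylene end: the charge on C3 at the transition state of the methyl member, -0.26 e, is more negative than that at the transition state of the acetyl member, -0.21 e.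

And how does the charge on C3 at the transition state go with the barrier in this pair?

In this pair the lower barrier in electronic energy above the separated molecules at ωB97M-V/def2-TZVP//B3LYP-D3(BJ)/def2-SVP in the gas phase goes with the less negative charge on C3 at the transition state.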